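The reaction as drawn is `C[C:4]#[N+:9][S-:8].CN(c1ccccc1)[C:6]#[N:1]>>CN(c1ccccc1)[c:6]1[s:8][n:9][c:4](C)[n:1]1`. On the left, C4 carries a methyl group and is triply bonded to N9, which bears the formal positive charge. N9 is also bonded to S8, which bears the formal negative charge. In the partner, C6 is triply bonded to N1 and carries a nitrogen that holds a methyl group and a phenyl group. One reacting carbon thus has a methyl group on it, the other a substituted nitrogen, and the sulfur end of the first molecule has no substituent. On the right, the methyl group remains on C4 and the substituted nitrogen remains on C6. The product holds a five-membered ring. Its members are S8, N9, C4, N1 and C6. Two bonds form, C4-N1 and S8-C6, and the formal charges of the left-hand molecule are gone from the drawing.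

The step drawn here, read from left to right, is a 1,3-dipolar cycloaddition of a nitrile sulfide to a nitrile.

One saddle point lies between the two ends of this step, yet its height can be quoted as several numbers. What does the barrier come to from the separated molecules? How far does that number move when the energy is taken at other levels on the same geometries? And how far does it move when a continuum solvent surrounds the molecules?

What follows is electronic energy at ωB97M-V/def2-TZVP on geometries from B3LYP-D3(BJ)/def2-SVP in the gas phase wherever nothing else is named, with each barrier counted from the separated molecules. For this step, the calculation finds a 6.6 kcal/mol barrier in electronic energy above the separated molecules at ωB97M-V/def2-TZVP//B3LYP-D3(BJ)/def2-SVP in the gas phase.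

The same structures carry several heights: on the geometries optimised at B3LYP-D3(BJ)/def2-SVP, the saddle point's and those of the minima on both sides, the barrier in electronic energy above the separated molecules in the gas phase comes to 2.5 kcal/mol at B3LYP-D3(BJ)/def2-SVP, 4.7 kcal/mol at PBE0-D3(BJ)/def2-TZVP, 6.4 kcal/mol at ωB97X-D/def2-SVP, 9.6 kcal/mol at ωB97X-D/def2-TZVP and 6.6 kcal/mol at ωB97M-V/def2-TZVP. Each entry can also be set beside the level of the geometry itself. In the calculation, set against B3LYP-D3(BJ)/def2-SVP, PBE0-D3(BJ)/def2-TZVP//B3LYP-D3(BJ)/def2-SVP raises the barrier, counted from the separated molecules, by 2.2 kcal/mol, both in electronic energy in the gas phase. Two further shifts complete the comparison of levels. The first of them is this: set against B3LYP-D3(BJ)/def2-SVP, ωB97X-D/def2-SVP//B3LYP-D3(BJ)/def2-SVP raises the barrier, counted from the separated molecules, by 3.9 kcal/mol, both in electronic energy in the gas phase. The second belongs to the same functional on another basis set: set against B3LYP-D3(BJ)/def2-SVP, ωB97X-D/def2-TZVP//B3LYP-D3(BJ)/def2-SVP raises the barrier, counted from the separated molecules, by 7.1 kcal/mol, both in electronic energy in the gas phase.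

What remains is the surroundings of the reacting pair, with two solvents and two continuum models for each. For the first solvent, going from the gas phase to a conductor-like polarizable continuum model of acetonitrile at B3LYP-D3(BJ)/def2-SVP, in electronic energy, raises the barrier, counted from the separated molecules, by 6.8 kcal/mol. With its second model, going from the gas phase to the SMD (solvation model based on density) continuum model of acetonitrile at B3LYP-D3(BJ)/def2-SVP, in electronic energy, raises the barrier, counted from the separated molecules, by 7.5 kcal/mol. The other solvent gives its own pair of entries. For its first model, going from the gas phase to a conductor-like polarizable continuum model of toluene at B3LYP-D3(BJ)/def2-SVP, in electronic energy, raises the barrier, counted from the separated molecules, by 3.5 kcal/mol. With its second model, going from the gas phase to the SMD (solvation model based on density) continuum model of toluene at B3LYP-D3(BJ)/def2-SVP, in electronic energy, raises the barrier, counted from the separated molecules, by 4.5 kcal/mol.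

Where does the step lead?

The path ends with a reaction energy of -44.4 kcal/mol in electronic energy between the minima at the two ends of the path at B3LYP-D3(BJ)/def2-SVP in the gas phase.

The step carries a reaction energy of -50.9 kcal/mol in electronic energy between the minima at the two ends of the path at ωB97M-V/def2-TZVP//B3LYP-D3(BJ)/def2-SVP in the gas phase.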